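`COC[C:8](C)(C)[C:9](=[O:1])[N-:6][Br:2]`

Start with what sits around the reacting atoms. C9 is a carbonyl carbon, double-bonded to O1 and single-bonded to N6, and N6 carries both the negative charge and Br2. On its other side C9 is bonded to C8, a carbon with four carbon neighbours: two methyl groups, a methoxymethyl group and C9 itself. Here is the step as drawn: `COC[C:8](C)(C)[C:9](=[O:1])[N-:6][Br:2]>>COC[C:8](C)(C)[N:6]=[C:9]=[O:1].[Br-:2]`.

What has to change? Compare the two sides. C8-N6 forms, C8-C9 breaks and N6-Br2 breaks. C9-N6 rises to a double bond. Br2 ends up as a free anion, and the methoxymethyl group and the two methyl groups stay on C8 throughout.

The step drawn here, read from left to right, is a Hofmann rearrangement of an N-haloamide anion to an isocyanate and a halide ion.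

Now the question for today. You will hear one saddle point quoted with several barriers, all of them correct. How high is this one? How far does the figure move when you swap the kind of energy? And how far does it move when you swap the level and keep the geometries?

Settle the terms before any figure: here the level is ωB97M-V/def2-TZVP//B3LYP-D3(BJ)/ma-def2-SVP (with p functions on hydrogen) in a conductor-like polarizable continuum model of water, energies are told in electronic energy and a barrier is measured from the reactant at its lowest located minimum, save where something else is named; the geometries were optimised in that medium too.

So how high is the saddle point? The calculation gives an 18.7 kcal/mol barrier at ωB97M-V/def2-TZVP//B3LYP-D3(BJ)/ma-def2-SVP (with p functions on hydrogen) in a conductor-like polarizable continuum model of water, in electronic energy, above the reactant at its lowest located minimum.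

What happens once you leave the bare electronic energy? Zero-point energy is the vibrational energy that a molecule keeps even in its lowest vibrational state. Count that term in and you have a 17.1 kcal/mol barrier at ωB97M-V/def2-TZVP//B3LYP-D3(BJ)/ma-def2-SVP (with p functions on hydrogen) in a conductor-like polarizable continuum model of water, in electronic energy with zero-point energy, above the reactant at its lowest located minimum. Next comes enthalpy, with a 17.4 kcal/mol barrier at ωB97M-V/def2-TZVP//B3LYP-D3(BJ)/ma-def2-SVP (with p functions on hydrogen) in a conductor-like polarizable continuum model of water, in enthalpy, above the reactant at its lowest located minimum. Free energy is the next stop, where the harmonic treatment yields a 16.5 kcal/mol barrier at ωB97M-V/def2-TZVP//B3LYP-D3(BJ)/ma-def2-SVP (with p functions on hydrogen) in a conductor-like polarizable continuum model of water, in free energy (harmonic, 1 atm), above the reactant at its lowest located minimum. Switch the standard state and you read a 16.5 kcal/mol barrier at ωB97M-V/def2-TZVP//B3LYP-D3(BJ)/ma-def2-SVP (with p functions on hydrogen) in a conductor-like polarizable continuum model of water, in free energy (harmonic, 1 M), above the reactant at its lowest located minimum. Bring in the Grimme treatment of the low modes and you find a 16.7 kcal/mol barrier at ωB97M-V/def2-TZVP//B3LYP-D3(BJ)/ma-def2-SVP (with p functions on hydrogen) in a conductor-like polarizable continuum model of water, in free energy (low modes after Grimme, 1 atm), above the reactant at its lowest located minimum. With that treatment at the other standard state, the entry is a 16.7 kcal/mol barrier at ωB97M-V/def2-TZVP//B3LYP-D3(BJ)/ma-def2-SVP (with p functions on hydrogen) in a conductor-like polarizable continuum model of water, in free energy (low modes after Grimme, 1 M), above the reactant at its lowest located minimum.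

And the level of theory? Put the levels side by side: keeping the structures of the saddle point and of the minima on both sides as B3LYP-D3(BJ)/ma-def2-SVP (with p functions on hydrogen) gave them, the barrier in electronic energy above the reactant at its lowest located minimum in a conductor-like polarizable continuum model of water is 14.0 kcal/mol at B3LYP-D3(BJ)/ma-def2-SVP (with p functions on hydrogen), 12.6 kcal/mol at B3LYP-D3(BJ)/def2-TZVP, 18.1 kcal/mol at M06-2X/def2-TZVP and 18.7 kcal/mol at ωB97M-V/def2-TZVP.

Where does the step lead? The step has a -46.5 kcal/mol reaction energy at B3LYP-D3(BJ)/ma-def2-SVP (with p functions on hydrogen) in a conductor-like polarizable continuum model of water, in electronic energy, between the minima at the two ends of the path. It also has a -43.6 kcal/mol reaction energy at ωB97M-V/def2-TZVP//B3LYP-D3(BJ)/ma-def2-SVP (with p functions on hydrogen) in a conductor-like polarizable continuum model of water, in electronic energy, between the minima at the two ends of the path.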